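How high is the barrier of the step `N#CC[N:8]=[N+:1]=[N-:6].C=CC(=O)[CH:5]=[CH2:9]>>C=CC(=O)[C@@H:5]1[N:6]=[N:1][N:8](CC#N)[CH2:9]1`, and how far does that number differ from one level of theory to another?

Two new bonds have to be made, N8-C9 and N6-C5. No bond is broken outright: N8-N1 drops to a single bond, and C9-C5 drops to a single bond. N8 carries the methylene group that bears the cyano group, and C5 carries the carbonyl group, whose other side holds a vinyl group that stays as drawn. The product holds a ring of five atoms, running C5, N6, N1, N8, C9. The step drawn here, read from left to right, is a 1,3-dipolar cycloaddition of an azide to an alkene.

The saddle point and the minima on both sides were optimised at B3LYP-D3(BJ)/def2-SVP, and every other level is a single point on those geometries. At the saddle point the reacting atoms form a ring of five atoms, and the carbonyl group on C5 is s-cis, with its oxygen on the same side of its bond to C5 as the double bond C9-C5. Three questions are open. How high is the barrier at the level of the geometry? What does each other level give? How far does each of those values lie from the geometry's own?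

Unless something else is named, an energy here is an electronic energy at B3LYP-D3(BJ)/def2-SVP in the gas phase and a barrier is counted from the separated molecules. On that footing the step faces an 8.2 kcal/mol barrier above the separated molecules, in electronic energy at B3LYP-D3(BJ)/def2-SVP in the gas phase. A single point with a different basis set brings a 7.2 kcal/mol barrier above the separated molecules, in electronic energy at B3LYP-D3(BJ)/6-31G(d)//B3LYP-D3(BJ)/def2-SVP in the gas phase. A single point with a different functional and a different basis set brings a 10.7 kcal/mol barrier above the separated molecules, in electronic energy at PBE0-D3(BJ)/def2-TZVP//B3LYP-D3(BJ)/def2-SVP in the gas phase.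

Now the reaction energies, taken in the same order of levels. Going from the two reactants to the product, the calculation gives a -30.6 kcal/mol reaction energy between the separate, relaxed molecules of the two sides, in electronic energy at B3LYP-D3(BJ)/def2-SVP in the gas phase. The first single point yields a -32.1 kcal/mol reaction energy between the separate, relaxed molecules of the two sides, in electronic energy at B3LYP-D3(BJ)/6-31G(d)//B3LYP-D3(BJ)/def2-SVP in the gas phase. The second yields a -33.7 kcal/mol reaction energy between the separate, relaxed molecules of the two sides, in electronic energy at PBE0-D3(BJ)/def2-TZVP//B3LYP-D3(BJ)/def2-SVP in the gas phase.

That leaves the shifts in the barrier against the geometry's own level. In electronic energy in the gas phase, the change from B3LYP-D3(BJ)/def2-SVP to B3LYP-D3(BJ)/6-31G(d)//B3LYP-D3(BJ)/def2-SVP moves the barrier, counted from the separated molecules, by 1.0 kcal/mol: the two values count as about the same. Then comes the remaining level: in electronic energy in the gas phase, the change from B3LYP-D3(BJ)/def2-SVP to PBE0-D3(BJ)/def2-TZVP//B3LYP-D3(BJ)/def2-SVP raises the barrier, counted from the separated molecules, by 2.5 kcal/mol.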